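Bonds to make in `C(C[CH:6]=[CH2:4])C/[CH:2]=[CH:1]/[CH:7]=[CH:5]/C1CC1>>C1C[C@@H:6]2[CH2:4][C@H:5](C3CC3)[CH:7]=[CH:1][C@@H:2]2C1`: C2-C6 and C5-C4. No bond breaks outright. C2-C1 drops to a single bond, C7-C5 drops to a single bond, C6-C4 drops to a single bond, and C1-C7 rises to a double bond.

Going through the reactant so I can find this again later. C4 is the methylene end of a terminal alkene, and C6 is its other carbon. Three methylene groups link C6 to C2. From C2 the chain runs through C1 and C7 to C5, with double bonds at C2-C1 and C7-C5 and a single bond at C1-C7 between them. C5 carries the cyclopropyl group, and that three-membered ring is a spectator in the drawing: none of its bonds change.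

As drawn, from left to right, this step is an intramolecular Diels-Alder reaction.

The new bonds tie the two ends of the four-carbon run C2, C1, C7, C5 to the alkene: C2 goes to C6 and C5 goes to C4, so a ring closes through C1 and C7. The product as drawn carries a six-membered ring fused to a five-membered ring, with the cyclopropyl group still in place as a substituent on the six-membered ring.

Now the path. The path runs in one stage. The setting, unless another is named: electronic energy, B3LYP-D3(BJ)/def2-SVP, the gas phase, with a barrier measured from the minimum at the reactant end of the path. Throughout, by bond order is meant the Wiberg bond order in the IAO basis.

The atoms to watch are C2 with C6 and C5 with C4. 27% into the stretch of the path in which the bonds change, the electronic energy at B3LYP-D3(BJ)/def2-SVP in the gas phase stands at 15.8 kcal/mol above the minimum at the reactant end of the path; C2-C6 is 2.48 Å long (bond order 0.13), C5-C4 is 2.41 Å long (0.16).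

Where does the transition state lie? 47% of the stretch of the path in which the bonds change lies before the transition state.

How high does it stand? The calculation finds a barrier of 19.9 kcal/mol at B3LYP-D3(BJ)/def2-SVP in the gas phase, in electronic energy, above the minimum at the reactant end of the path. Beside that stands a barrier of 24.3 kcal/mol at ωB97M-V/def2-TZVP//B3LYP-D3(BJ)/def2-SVP in the gas phase, in electronic energy, above the minimum at the reactant end of the path.

Is this transition state early or late? Early or late is judged here by the bond orders: on average the two forming bonds have come 37% of their way at the transition state (early under 40%, late over 60%), which makes it early; the place on the way, in per cent of the stretch, is a second measure.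

The rings of the product meet at C2-C6, and at the transition state the ring fusion is cis.

Back to the same atoms, C2 with C6 and C5 with C4. 75% into the stretch of the path in which the bonds change, the electronic energy at B3LYP-D3(BJ)/def2-SVP in the gas phase stands at 4.6 kcal/mol above the minimum at the reactant end of the path; C2-C6 is 1.96 Å long (bond order 0.76), C5-C4 is 1.89 Å long (0.81). From the point at 75% of that stretch the energy has 39.4 kcal/mol yet to fall to the minimum at the product end of the path. The step as a whole comes with a reaction energy of -34.8 kcal/mol at B3LYP-D3(BJ)/def2-SVP in the gas phase, in electronic energy, between the minima at the two ends of the path.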